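`Fc1cccc([C@:5]23O[C@H:9]([CH:6]=[CH:4]2)[C:3](C(F)(F)F)=[C:8]3C(F)(F)F)c1>>Fc1cccc(-[c:5]2o[cH:9][c:3](C(F)(F)F)[c:8]2C(F)(F)F)c1.[CH:4]#[CH:6]`

`FC(F)(F)[C:3]1=[C:8](C(F)(F)F)[C@@:5]2(C3OCCO3)O[C@@H:9]1[CH:6]=[CH:4]2>>FC(F)(F)[c:3]1[c:8](C(F)(F)F)[c:5](C2OCCO2)o[cH:9]1.[CH:4]#[CH:6]`

As drawn, from left to right, either reaction is a retro-Diels-Alder loss of an alkyne from a 7-oxanorbornadiene to a furan.

The 3-fluorophenyl member and the 1,3-dioxolan-2-yl member share one bicyclic core. Its six-membered carbon ring runs C5, C4, C6, C9, C3, C8, and a single oxygen atom bridges C5 and C9. These two bridgehead atoms are each joined to both alkene units. C4 and C6 carry one hydrogen each and are doubly bonded to one another; C3 and C8 carry one trifluoromethyl group each and are doubly bonded to one another. In both reactions C5-C4 breaks and C9-C6 breaks, and as drawn no bond forms between atoms that were unbonded. C5-C8 rises to a double bond, C3-C9 rises to a double bond, C8-C3 drops to a single bond, and C6-C4 rises to a triple bond. The one group that differs stands on C5, a bridgehead atom and one end of the breaking bond C5-C4. In the 3-fluorophenyl member it is a fluorinated benzene ring, joined through a ring carbon; in the 1,3-dioxolan-2-yl member it is a five-membered acetal ring, joined through the carbon between its two oxygen atoms. Each reaction gives two products. One is ethyne, built from C4 and C6 with their hydrogens. The other is a furan whose ring consists of the bridging oxygen, C5, C8, C3 and C9; it carries the trifluoromethyl groups on C8 and C3, a hydrogen on C9, and the varied group on C5, next to the ring oxygen.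

Two barriers that lie 1.0 kcal/mol or less apart count as too close to call; for either member a barrier is the height above the reactant at its lowest located minimum; no structure is optimised anew for either level: the geometries are those of B3LYP-D3(BJ)/def2-SVP; all barriers here are electronic energies in the gas phase. At B3LYP-D3(BJ)/def2-SVP the barrier is 34.0 kcal/mol for the 3-fluorophenyl member and 37.1 kcal/mol for the 1,3-dioxolan-2-yl member; the gap is 3.1 kcal/mol, and the lower barrier is the 3-fluorophenyl member's. The 3-fluorophenyl member's barrier stands at 32.9 kcal/mol and the 1,3-dioxolan-2-yl member's at 35.4 kcal/mol at B3LYP-D3(BJ)/def2-TZVP; the 3-fluorophenyl member's is the lower by 2.5 kcal/mol. With the change of level the 3-fluorophenyl member's barrier moves by -1.1 kcal/mol and the 1,3-dioxolan-2-yl member's by -1.7 kcal/mol; the 1,3-dioxolan-2-yl member's barrier less the 3-fluorophenyl member's makes a gap of +3.1 kcal/mol before the change and of +2.5 kcal/mol after, a move of 0.6 kcal/mol. Across 202 counted pairs of 157 reactions in this class, by size, the median move is 1.6 kcal/mol for a barrier and 0.2 kcal/mol for a gap, and eight gaps of ten move by 0.4 kcal/mol or less; the order that is called at B3LYP-D3(BJ)/def2-SVP, in 95 pairs, stands at B3LYP-D3(BJ)/def2-TZVP in 87, is turned round in none and is too close to call in 8; the count holds this pair too. For a further pair of this class, the gap at B3LYP-D3(BJ)/def2-SVP stands for the gap at B3LYP-D3(BJ)/def2-TZVP, give or take 0.4 kcal/mol in eight cases of ten; against a gap's 0.2 kcal/mol, a barrier's own median move is 1.6 kcal/mol: twice as much or more; what is counted is how the change of level carries through a pair, not the error of either level. With 0.6 kcal/mol, the move of this pair's gap lies beyond the 0.4 kcal/mol that eight of ten keep; the 3-fluorophenyl member has the lower barrier at B3LYP-D3(BJ)/def2-SVP and at B3LYP-D3(BJ)/def2-TZVP alike: the order holds.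

How often such an estimate holds was counted on some computed cases of the class; for further cases it may hold less often.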